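In `CC[C:8]1=[CH:4][CH:3]=[CH:5][C@:9]1(C)[C:7](=O)OC>>CC[C:8]1=[C:9](C)[C@@H:5]([C:7](=O)OC)[CH:3]=[CH:4]1`, C7-C5 has to be made and C7-C9 has to be broken. As drawn, from left to right, this step is a [1,5]-sigmatropic shift of an acyl group around a cyclopentadiene ring. What do you have on the left? You have one molecule, with no partner on either side of the arrow, and it holds a ring of five carbons: C8, C4, C3, C5 and C9. The double bonds of that ring are drawn at C8-C4 and C5-C3. C9 is the saturated ring carbon, and its two ring neighbours are C8 and C5. What else sits on C9? It bears a methyl group and the ester group, which is attached through its carbonyl carbon, C7. C8 carries an ethyl group, and C4, C3 and C5 carry one hydrogen each.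

Which ring neighbour of C9 receives C7? The answer is C5, the neighbour on the side away from the ethyl-bearing carbon. And what happens to the bonds of the ring? C9-C8 rises to a double bond, and C3-C4 rises to a double bond. C5-C3 drops to a single bond, and C4-C8 drops to a single bond. Which atoms stand outside all this? The two oxygens of the ester group, the methyl group on C9 and the ethyl group keep the same bonds on both sides of the arrow, and every hydrogen stays on its carbon.

What is new on the right? C5 is now the saturated ring carbon and the stereocentre, with one hydrogen and the ester group on it. C9, still bearing its methyl group, is one end of the new double bond to C8, and C3 and C4 share the other ring double bond.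

In this class one molecule passes through the saddle point; level, geometries and harmonic frequencies: B3LYP-D3(BJ)/def2-SVP, gas phase; both barriers count from the reactant at its lowest located minimum. Added here is the change in zero-point energy, the energy that a molecule's vibrations keep even at absolute zero. This reaction's barrier: 29.7 kcal/mol in electronic energy, 28.2 kcal/mol with zero-point energy; the correction is -1.5 kcal/mol. Four in five of 145 counted reactions of the class show a correction from -1.5 kcal/mol to -0.8 kcal/mol, median -1.0 kcal/mol. What to try on a further reaction of the class: take off 1.0 kcal/mol, allow a margin of 0.5 kcal/mol; at least four cases in five stayed inside that. Here: 29.7 kcal/mol less 1.0 kcal/mol leaves 28.7 kcal/mol, against 28.2 kcal/mol computed: 0.5 kcal/mol apart, inside the margin.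

How often such an estimate holds was counted on some computed cases of the class; for further cases it may hold less often.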